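`C/[N:2]=[N+:5](\C)[N-:4]C(=O)C(F)F.CS[C:1]#[CH:8]>>CS[C:1]1=[CH:8][N:4](C(=O)C(F)F)[N:5](C)[N:2]1C`

`C/[N:2]=[N+:5](\C)[N-:4]C(=O)CC#N.CS[C:1]#[CH:8]>>CS[C:1]1=[CH:8][N:4](C(=O)CC#N)[N:5](C)[N:2]1C`

Each of the two reactions drawn here, read from left to right, is a 1,3-dipolar cycloaddition of an azimine to an alkyne.

The difluoromethyl member and the cyanomethyl member share the same alkyne and the same chain of three nitrogens. The alkyne is terminal: C1 carries a methylthio group, and C8 carries a hydrogen. In the azimine, N2 sits at one end of the chain, carries a methyl group and is double-bonded to N5. N5 sits in the middle, with a second methyl group and the formal positive charge. N4 sits at the other end, with the formal negative charge and an acyl group.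

In both members, two new bonds form: N2-C1 and N4-C8. None of the drawn bonds breaks. N2-N5 drops to a single bond. C1-C8 is drawn as a triple bond in the alkyne and a double bond in the product.

The one change lies in the acyl group, whose carbonyl carbon carries a difluoromethyl group in the difluoromethyl member and a cyanomethyl group in the cyanomethyl member. This group stands on no reacting atom and next to none: the carbonyl carbon lies between it and N4.

Each product is a ring of five atoms, running C1, C8, N4, N5, N2, with no formal charges. The methylthio group stays on C1, the acyl group on N4, and the methyl groups on N5 and N2.

For either member a barrier is the height above the separated molecules; each structure is the one optimised at B3LYP-D3(BJ)/def2-SVP, whatever the level of its energy; the barriers are told in electronic energy, in the gas phase; which barrier is the lower is said only for gaps over 1.0 kcal/mol.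

At M06-2X/def2-TZVP the barrier is 14.8 kcal/mol for the difluoromethyl member and 10.3 kcal/mol for the cyanomethyl member; the cyanomethyl member's is the lower by 4.5 kcal/mol.

At ωB97M-V/def2-TZVP one finds a barrier of 13.1 kcal/mol for the difluoromethyl member and of 9.5 kcal/mol for the cyanomethyl member, a gap of 3.6 kcal/mol with the cyanomethyl member as the lower.

Between M06-2X/def2-TZVP and ωB97M-V/def2-TZVP the two barriers move by -1.7 kcal/mol (the difluoromethyl member) and -0.8 kcal/mol (the cyanomethyl member); the cyanomethyl member's barrier less the difluoromethyl member's makes a gap of -4.5 kcal/mol before the change and of -3.6 kcal/mol after, a move of 0.9 kcal/mol.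

For the 570 pairs counted in this class, which 377 reactions make up, the sizes of the moves have these medians: 1.0 kcal/mol for a barrier, 0.4 kcal/mol for a gap; for eight of ten gaps the move is 0.8 kcal/mol or less; where the gap is called at M06-2X/def2-TZVP, in 402 pairs, the order holds at ωB97M-V/def2-TZVP in 358, turns in none and is too close to call in 44; the count holds this pair too.

Should a further pair of this class come up, the gap at ωB97M-V/def2-TZVP is usually found within 0.8 kcal/mol of the gap at M06-2X/def2-TZVP; against a gap's 0.4 kcal/mol, a barrier's own median move is 1.0 kcal/mol: twice as much or more; these numbers are on the change of level alone, not on how true either level is.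

This pair's gap moves by 0.9 kcal/mol, beyond the 0.8 kcal/mol that eight of ten keep; the pair's order holds: the cyanomethyl member has the lower barrier at M06-2X/def2-TZVP and at ωB97M-V/def2-TZVP.

How often such an estimate holds was counted on some computed cases of the class; for further cases it may hold less often.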